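Question: how high is the barrier for loss of ammonia from `C[CH:5](C)[NH:2][CH2:3][NH2:1]`, and what does the transition state look like?

The forecaster's first thought on seeing the structures concerned the hydrogen. The forecaster reasoned that H5 would have to cross a short chain inside a small ring. It reasoned that the partial bonds in such a ring should be bent and poorly aligned.

The drawn reaction is `C[CH:5](C)[NH:2][CH2:3][NH2:1]>>C[C-:5](C)[NH+:2]=[CH2:3].[NH3:1]`. Three bonds are at stake. C3-N1 breaks, C5-H5 breaks, and N1-H5 forms, so that N1 departs as `N`. What remains is `[CH2:3]=[NH+:2][C-:5](C)C`, drawn with a formal negative charge on C5 and a formal positive charge on N2. The reacting atoms form a ring of five atoms at the transition state.

The forecaster argued that the cost should be large on several counts. It reasoned that H5 would be hard to remove because no acidifying group stands on C5. It thought that the two methyl groups should make a negative charge on that carbon still less welcome. The forecaster judged that the amino group would leave poorly unless it received a proton, and that this proton could come only from the costly cleavage at C5. The forecaster assumed that the charge-separated product would lie high in energy. From this it inferred that the transition state should look like the products and be late. It expected the bond from C3 to the amino nitrogen to be stretched a good way toward cleavage. It expected the new bond from that nitrogen to the hydrogen to be already short.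

Now the calculation, beginning with geometry. At the start the calculation gives C3-N1 measuring 1.46 Å at the reactant end of the path and C5-H5 measuring 1.11 Å. At the saddle point it finds 1.39 Å for N1-H5 and 1.33 Å for C5-H5 and 2.58 Å for C3-N1 at the transition state. The calculation gives N1-H5 measuring 1.02 Å at the product end of the path. The saddle point carries a single imaginary frequency of 1495i cm-1. As to what moves in that mode, N1-H5 makes up 53% of the stretching of the three forming and breaking bonds in the imaginary mode, and C5-H5 makes up 47% of the stretching of the three forming and breaking bonds in the imaginary mode. For the third bond, C3-N1 makes up 0% of the stretching of the three forming and breaking bonds in the imaginary mode. On the course of the reaction, the path runs in one stage, and along the path C5-H5 and N1-H5 change together.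

The next question is how far each bond has changed at the saddle point. A word on definitions: bond orders are Wiberg bond orders in the IAO basis and charges are IAO charges, at B3LYP-D3(BJ)/def2-SVP. The calculation gives N1-H5 with a bond order of 0.43 at the transition state and C5-H5 with a bond order of 0.50. For the remaining pair, the bond order of C3-N1 at the transition state, 0.35, is smaller than that of C5-H5, 0.50. The calculation also gives C5-N2 with a bond order of 1.03 at the transition state. In terms of progress, C3-N1 has made 66% of its change in bond order. For the hydrogen transfer, N1-H5 has made 45% of its change in bond order, and C5-H5 has made 46% of its change in bond order. Over the whole set, on average the three forming and breaking bonds stand at 52% of their change in bond order.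

The charges tell where the electrons sit. On the departing nitrogen the calculation gives N1 with a charge of -0.57 e at the reactant end of the path and N1 with a charge of -0.72 e at the transition state. On the carbon that gives up the hydrogen it gives C5 with a charge of 0.02 e at the reactant end of the path and C5 with a charge of -0.06 e at the transition state.

Only now does the answer need energies. The convention: barriers are counted from the minimum at the reactant end of the path; unless something else is named they are given in electronic energy, in the gas phase, at ωB97M-V/def2-TZVP//B3LYP-D3(BJ)/def2-SVP. The calculation gives a 79.9 kcal/mol barrier in electronic energy above the minimum at the reactant end of the path at ωB97M-V/def2-TZVP//B3LYP-D3(BJ)/def2-SVP in the gas phase. For the step as a whole it gives a reaction energy of 41.4 kcal/mol in electronic energy between the minima at the two ends of the path at ωB97M-V/def2-TZVP//B3LYP-D3(BJ)/def2-SVP in the gas phase.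

The verdicts follow, item by item. On the barrier: the blind forecast of 58.0 kcal/mol for the barrier in electronic energy above the minimum at the reactant end of the path at ωB97M-V/def2-TZVP//B3LYP-D3(BJ)/def2-SVP in the gas phase came out 21.9 kcal/mol too low. On the place of the transition state along the path: the blind forecast that the transition state would be late does not hold: this is a central transition state. On the bond to the hydrogen: the blind forecast of 1.25 Å for N1-H5 at the transition state came out 0.14 Å too short, which counts as a hit. On the bond to the methylene carbon: the forecast of 2.05 Å for C3-N1 came out 0.53 Å too short.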